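I start with what is drawn: `N#C/[CH:2]=[CH:7]/[CH:8]=[CH2:1].CC[CH:5]=[S:4]>>CC[C@H:5]1[CH2:1][CH:8]=[CH:7][C@H:2](C#N)[S:4]1`. A cyano group sits on C2, at one end of a line of four carbons: C2, C7, C8, C1. At the other end, C1 is a bare methylene end. C7 and C8 lie between them, each with one hydrogen. In the second molecule an ethyl group sits on C5, and C5 carries a double bond to S4, which has no substituent.

Now I follow the atoms into the product. C1-C5 forms. C2-S4 forms. Two bonds form, so a ring of six atoms closes: S4, C2, C7, C8, C1, C5. C1-C8 drops to a single bond. C7-C2 drops to a single bond. C5-S4 drops to a single bond. C8-C7 rises to a double bond. The cyano group stays on C2 and the ethyl group stays on C5, and both of these ring carbons are bonded to S4.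

The step drawn here, read from left to right, is a hetero-Diels-Alder reaction of a diene with a thiocarbonyl compound.

At the transition state the reacting atoms form a ring of six atoms, and its shape is exo. How high does this saddle point lie? From where do I count it? What becomes of the number on the same geometries at other levels?

I fix my convention now: unless the sentence names something else, read every energy as electronic energy at ωB97M-V/def2-TZVP on geometries from B3LYP-D3(BJ)/def2-SVP in the gas phase and every barrier as measured from the separated molecules. The calculation gives a barrier that comes to 12.7 kcal/mol above the separated molecules, in electronic energy at ωB97M-V/def2-TZVP//B3LYP-D3(BJ)/def2-SVP in the gas phase. I write that down as my reference.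

Next I look at the zero. The two partners also form a complex at the reactant end of the path, and that minimum is a starting point of its own. From there the same saddle point carries a barrier that comes to 12.1 kcal/mol above the complex of the two partners, in electronic energy at ωB97M-V/def2-TZVP//B3LYP-D3(BJ)/def2-SVP in the gas phase.

How far apart do the two zeros lie at the level of the geometries? Counted from the complex of the two partners the barrier in electronic energy at B3LYP-D3(BJ)/def2-SVP in the gas phase is 1.3 kcal/mol higher than counted from the separated molecules. The depth of the complex is no sharp number here: in a double-zeta basis close partners borrow each other's basis functions, and that lowers both the complex and the transition state by a few kcal/mol against the separated molecules.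

I return to the separated molecules as my zero and hold the geometries fixed. What does each level give? With the saddle point and the minima on both sides kept as optimised at B3LYP-D3(BJ)/def2-SVP, the barrier in electronic energy above the separated molecules in the gas phase comes to 6.3 kcal/mol at B3LYP-D3(BJ)/def2-SVP, 4.9 kcal/mol at PBE0-D3(BJ)/def2-SVP, 13.4 kcal/mol at ωB97X-D/6-311+G(d,p), 11.6 kcal/mol at ωB97X-D/def2-SVP and 12.7 kcal/mol at ωB97M-V/def2-TZVP.

I take the shifts one at a time. First, set against B3LYP-D3(BJ)/def2-SVP, PBE0-D3(BJ)/def2-SVP//B3LYP-D3(BJ)/def2-SVP lowers the barrier, counted from the separated molecules, by 1.4 kcal/mol; both barriers are in electronic energy in the gas phase. Next, set against B3LYP-D3(BJ)/def2-SVP, ωB97X-D/def2-SVP//B3LYP-D3(BJ)/def2-SVP raises the barrier, counted from the separated molecules, by 5.3 kcal/mol; both barriers are in electronic energy in the gas phase. Last, set against B3LYP-D3(BJ)/def2-SVP, ωB97X-D/6-311+G(d,p)//B3LYP-D3(BJ)/def2-SVP raises the barrier, counted from the separated molecules, by 7.1 kcal/mol; both barriers are in electronic energy in the gas phase.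

Where does the step lead? I look at the two ends of the path.

The path ends with a reaction energy that comes to -30.0 kcal/mol between the minima at the two ends of the path, in electronic energy at B3LYP-D3(BJ)/def2-SVP in the gas phase.

The step closes with a reaction energy that comes to -35.6 kcal/mol between the minima at the two ends of the path, in electronic energy at ωB97M-V/def2-TZVP//B3LYP-D3(BJ)/def2-SVP in the gas phase.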